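`Clc1ccc([N:7]=[N+:2]=[N-:3])cc1.C[C:5](C(=O)C(F)(F)F)=[CH2:6]`

Take the ring of five reacting atoms at the saddle point of this step: N7, N2, N3, C5 and C6. Where do they come from? Read the reaction with me: `Clc1ccc([N:7]=[N+:2]=[N-:3])cc1.C[C:5](C(=O)C(F)(F)F)=[CH2:6]>>C[C@@:5]1(C(=O)C(F)(F)F)[N:3]=[N:2][N:7](c2ccc(Cl)cc2)[CH2:6]1`.

The step drawn here, read from left to right, is a 1,3-dipolar cycloaddition of an azide to an alkene.

Three of the five atoms belong to the azide, and you can read them off in a row: N7 carries the chlorophenyl ring, N2 stands in the middle, and N3 is the end nitrogen. The other two are the alkene carbons. C6 is a methylene end, and C5 bears a methyl group and a carbonyl group with a trifluoromethyl group on it. Which bonds must change? Two bonds form, N7-C6 and N3-C5. C6-C5 drops to a single bond, and so does N7-N2.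

And the shape at the saddle point? It is s-cis: the carbonyl group on C5 has its oxygen on the same side of its bond to C5 as the double bond C6-C5.

Where was that structure found? The saddle point and the minima on both sides were optimised at B3LYP-D3(BJ)/def2-SVP, and every other level you meet in this case is a single point on those geometries. Two questions stand open. How high is the barrier at the geometry's own level? And how far does that number differ from level to level?

Here the level is B3LYP-D3(BJ)/def2-SVP in the gas phase, energies are told in electronic energy and a barrier is measured from the separated molecules, save where something else is named. The calculation puts the climb at an 11.1 kcal/mol barrier at B3LYP-D3(BJ)/def2-SVP in the gas phase, in electronic energy, above the separated molecules. For the step as a whole it finds a -24.0 kcal/mol reaction energy at B3LYP-D3(BJ)/def2-SVP in the gas phase, in electronic energy, between the separate, relaxed molecules of the two sides.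

What happens when you change the basis set alone? Take B3LYP-D3(BJ)/6-31G(d). On those geometries you find a 10.1 kcal/mol barrier at B3LYP-D3(BJ)/6-31G(d)//B3LYP-D3(BJ)/def2-SVP in the gas phase, in electronic energy, above the separated molecules. The step as a whole comes out with a -25.2 kcal/mol reaction energy at B3LYP-D3(BJ)/6-31G(d)//B3LYP-D3(BJ)/def2-SVP in the gas phase, in electronic energy, between the separate, relaxed molecules of the two sides.

Now turn to M06-2X/6-311+G(d,p). What is the barrier there? On the same geometries the calculation yields a 16.4 kcal/mol barrier at M06-2X/6-311+G(d,p)//B3LYP-D3(BJ)/def2-SVP in the gas phase, in electronic energy, above the separated molecules. In electronic energy in the gas phase, the change from B3LYP-D3(BJ)/def2-SVP to M06-2X/6-311+G(d,p)//B3LYP-D3(BJ)/def2-SVP raises the barrier, counted from the separated molecules, by 5.3 kcal/mol. For the whole step you get a -26.4 kcal/mol reaction energy at M06-2X/6-311+G(d,p)//B3LYP-D3(BJ)/def2-SVP in the gas phase, in electronic energy, between the separate, relaxed molecules of the two sides.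

Next in line is M06-2X/def2-TZVP, with a different basis set. On those geometries you read a 20.2 kcal/mol barrier at M06-2X/def2-TZVP//B3LYP-D3(BJ)/def2-SVP in the gas phase, in electronic energy, above the separated molecules. In electronic energy in the gas phase, the change from B3LYP-D3(BJ)/def2-SVP to M06-2X/def2-TZVP//B3LYP-D3(BJ)/def2-SVP raises the barrier, counted from the separated molecules, by 9.1 kcal/mol. The whole step carries a -22.4 kcal/mol reaction energy at M06-2X/def2-TZVP//B3LYP-D3(BJ)/def2-SVP in the gas phase, in electronic energy, between the separate, relaxed molecules of the two sides.

That leaves ωB97X-D/def2-TZVP. What do you read there? On the same geometries you meet a 19.7 kcal/mol barrier at ωB97X-D/def2-TZVP//B3LYP-D3(BJ)/def2-SVP in the gas phase, in electronic energy, above the separated molecules. In electronic energy in the gas phase, the change from B3LYP-D3(BJ)/def2-SVP to ωB97X-D/def2-TZVP//B3LYP-D3(BJ)/def2-SVP raises the barrier, counted from the separated molecules, by 8.6 kcal/mol. The step as a whole stands at a -23.5 kcal/mol reaction energy at ωB97X-D/def2-TZVP//B3LYP-D3(BJ)/def2-SVP in the gas phase, in electronic energy, between the separate, relaxed molecules of the two sides.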